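The groups at the reacting atoms can be read straight off the drawing: `[CH:3]#[N+:2][S-:8].CC[C:9](C1CC1)=[O:7]>>CC[C@:9]1(C2CC2)[S:8][N:2]=[CH:3][O:7]1`. As drawn, from left to right, this step is a 1,3-dipolar cycloaddition of a nitrile sulfide to a carbonyl group. The left-hand molecule is a chain of three heavy atoms, C3, N2 and S8. C3 carries one hydrogen and is triple-bonded to N2. N2 bears the formal positive charge and S8, at the end of the chain, the formal negative charge. The partner is a ketone, with C9 doubly bonded to O7. C9 carries an ethyl group and a cyclopropyl group, and the three-membered ring is attached directly to the carbonyl carbon. O7 has no other neighbour. Two bonds form in this step: C3-O7 forms between the hydrogen-bearing carbon of the chain and the carbonyl oxygen, and S8-C9 forms between the sulfur and the carbonyl carbon. C3-N2 drops from a triple to a double bond, and O7-C9 drops to a single bond. New in the product is a five-membered ring of O7, C3, N2, S8 and C9 with no formal charge on it. C3 now bears O7 and its hydrogen, and C9 is a stereocentre bearing ethyl, cyclopropyl, O7 and S8. The two barriers are taken from the separated molecules; one level serves throughout, B3LYP-D3(BJ)/def2-SVP, for geometries and harmonic frequencies too; free energies are for ideal gases at 1 atm each, 298.15 K; in this class two molecules meet at the saddle point. From electronic to Gibbs free energy a barrier adds three changes: zero-point energy, thermal enthalpy, and entropy times minus the temperature. The electronic barrier of this step, 6.9 kcal/mol, becomes 19.5 kcal/mol in free energy: the correction amounts to +12.6 kcal/mol. +11.8 kcal/mol is the entropy term by itself: where two molecules moved and turned freely, one unit does so at the saddle point, and the rest has become vibration. Counted over 49 of the class's steps, the correction has a median of +13.8 kcal/mol; the middle four fifths reach from +12.3 kcal/mol to +15.1 kcal/mol; the step told here lies inside that range. With only the electronic barrier of a further step in hand: add 13.8 kcal/mol, keep 1.5 kcal/mol as margin; at least four of five counted steps lay inside. The rule's answer for this step is 20.7 kcal/mol, the calculated barrier 19.5 kcal/mol; they part by 1.2 kcal/mol: inside the margin.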